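Exam question: trace the reaction `O=[C:2]=[C:7](F)F.C[Si](C)(C)[C:8]#[C:6]C(F)(F)F>>C[Si](C)(C)[C:8]1=[C:6](C(F)(F)F)[C:7](F)(F)[C:2]1=O` along its path, from the bonds that change to the height of its barrier.

On the ketene side, C2 carries the oxygen through a double bond and is joined to C7 by a second double bond, and C7 carries two fluorine atoms. On the alkyne side, C8 carries the trimethylsilyl group, C6 carries the trifluoromethyl group, and C8-C6 is the triple bond between them. Two bonds form, C7-C6 and C2-C8, and each of them links a carbon of the ketene to a carbon of the alkyne. C7-C2 drops to a single bond, and C8-C6, triple on the left, stands double on the right of the arrow. The drawn product carries a four-membered ring, with a carbonyl group in it, two fluorine atoms on the ring carbon next to that carbonyl, and both the trimethylsilyl and the trifluoromethyl groups on the ring's double bond. As drawn, from left to right, this step is a [2+2] cycloaddition of a ketene with an alkyne to a cyclobutenone.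

The drawing leaves three things open: where the transition state lies, how high the barrier is, and in what sequence the two new bonds change. For all that comes next, unless the sentence names something else, read every energy as electronic energy at B3LYP-D3(BJ)/def2-SVP in the gas phase and every barrier as measured from the complex of the two partners. In the same way, by bond order is meant the Wiberg bond order in the IAO basis.

In the calculation, the pairs of atoms to watch are C7 with C6 and C2 with C8: at 1% of the stretch of the path in which the bonds change, the electronic energy at B3LYP-D3(BJ)/def2-SVP in the gas phase is 6.4 kcal/mol above the complex of the two partners, with C7-C6 at 2.92 Å (bond order 0.02), C2-C8 at 2.40 Å (0.09).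

Where does the transition state lie? The transition state is reached at 20% of the stretch of the path in which the bonds change. How high is the climb to it? The calculation gives a barrier of 10.5 kcal/mol at B3LYP-D3(BJ)/def2-SVP in the gas phase, in electronic energy, above the complex of the two partners. Beside it stands a barrier of 12.9 kcal/mol at ωB97M-V/def2-TZVP//B3LYP-D3(BJ)/def2-SVP in the gas phase, in electronic energy, above the complex of the two partners. How far have the two new bonds come at that point? The two forming bonds have made 26% of their change in bond order at the transition state, on average: by that measure (under 40% early, over 60% late) it is early; where it lies on the way, in per cent of the stretch, is another measure.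

Do C7-C6 and C2-C8 change together or one after the other? Along the path C7-C6 lags behind C2-C8. Where on the stretch does each of them reach the midpoint of its change? C2-C8 has made half of its change by 23% of the stretch of the path in which the bonds change, and C7-C6 has made half of its change by 64% of that stretch. The path has a single stage.

Then look at C7-C6 and C2-C8 once more: at 74% of the stretch of the path in which the bonds change, the electronic energy at B3LYP-D3(BJ)/def2-SVP in the gas phase is 3.6 kcal/mol below the complex of the two partners, with C7-C6 at 1.98 Å (bond order 0.62), C2-C8 at 1.54 Å (0.88). The point at 74% of that stretch is not the path's end: its energy stands 58.2 kcal/mol above the minimum at the product end of the path. The step comes out with a reaction energy of -61.8 kcal/mol at B3LYP-D3(BJ)/def2-SVP in the gas phase, in electronic energy, between the minima at the two ends of the path.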